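`C[c:8]1[cH:7][cH:9]c(=O)o[cH:6]1.CC(C)(C)[C:5]#[CH:2]>>CC(C)(C)[C:5]1=[CH:2][C@@H:9]2C(=O)O[C@H:6]1[C:8](C)=[CH:7]2`

`C[c:8]1[cH:7][cH:9]c(=O)o[cH:6]1.c1coc([C:5]#[CH:2])c1>>C[C:8]1=[CH:7][C@@H:9]2C(=O)O[C@H:6]1[C:5](c1ccco1)=[CH:2]2`

The two reactions drawn here belong to one class: read from left to right, each is a Diels-Alder reaction of a 2-pyrone with an alkyne.

The pyrone partner is the same in both reactions: a six-membered ring that holds one ring oxygen with a carbonyl carbon beside it, and four further ring carbons, C9, C7, C8 and C6, running around from the carbonyl carbon back to the ring oxygen. C8 carries a methyl group; C9, C7 and C6 each carry a hydrogen. These four carbons are the diene, with C9 and C6 as its two ends. The other partner in each case is a terminal alkyne, with a hydrogen on C2 and a substituent on C5. In both reactions two bonds form, C9-C2 and C6-C5, and no bond is drawn as breaking. C2-C5 drops from a triple to a double bond, C9-C7 and C8-C6 each drop to a single bond, and C7-C8 rises to a double bond. The one group that changes is the substituent on C5: the tert-butyl member has a tert-butyl group there, and the 2-furyl member has a furan ring joined through the carbon beside its oxygen. In each member the group sits directly on C5, an atom that gains a bond. Each product is a bridged bicycle: a six-membered carbon ring made of C9, C2, C5, C6, C8 and C7, spanned between C9 and C6 by the ester bridge of carbonyl carbon and oxygen. The methyl group stays on C8.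

The numbers compared are electronic energies at B3LYP-D3(BJ)/def2-SVP; two barriers that lie 1.0 kcal/mol or less apart count as too close to call; the geometries come from the gas phase for both media; the two barriers have the same kind of zero: the separated molecules.

In the gas phase the calculation gives 19.7 kcal/mol for the tert-butyl member and 16.4 kcal/mol for the 2-furyl member: the 2-furyl member has the lower barrier, by 3.3 kcal/mol.

The tert-butyl member comes to a barrier of 20.6 kcal/mol in a conductor-like polarizable continuum model of acetonitrile, the 2-furyl member to one of 18.2 kcal/mol; the 2-furyl member's is the lower by 2.4 kcal/mol.

The change from the gas phase to the conductor-like model of acetonitrile moves the tert-butyl member's barrier by +0.9 kcal/mol and the 2-furyl member's by +1.8 kcal/mol; the gap between the two, counted as the 2-furyl member's barrier less the tert-butyl member's, changes from -3.3 kcal/mol to -2.4 kcal/mol, by 0.9 kcal/mol.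

Taking the counted pairs of the class together, 533 pairs of 315 reactions, barriers move by 1.2 kcal/mol in the median, gaps by 0.5 kcal/mol, each taken without its sign; in eight of ten pairs the gap moves by 0.9 kcal/mol at most; of the 344 pairs whose gap is called in the gas phase, the order in the conductor-like model of acetonitrile is the same in 308, the reverse in none and too close to call in 36; this pair is among those counted.

When a further pair of the class is taken up, what the gap is in the gas phase serves as the estimate in the conductor-like model of acetonitrile, and eight of ten stay within 0.9 kcal/mol of that; the barriers themselves move at least twice as far: 1.2 kcal/mol in the median against 0.5 kcal/mol; the 0.9 kcal/mol comes from the spread of the gaps' moves and says nothing of the error of the continuum model.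

With 0.9 kcal/mol, the move of this pair's gap lies within the allowance of 0.9 kcal/mol; the order of the two holds, with the 2-furyl member the lower in the gas phase as in the conductor-like model of acetonitrile.

How often such an estimate holds was counted on some computed cases of the class; for further cases it may hold less often.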